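Every bond to be made or broken runs between named atoms in this reaction: `C[C:4](c1ccc(C#N)cc1)=[CH2:10].C[C:3](=[O:5])[O:1][OH:9]>>C[C@:4]1(c2ccc(C#N)cc2)[CH2:10][O:9]1.C[C:3]([OH:5])=[O:1]`. The step drawn here, read from left to right, is an epoxidation of an alkene by a peracid (the Prilezhaev reaction).

Two molecules stand on the left. The alkene is `[CH2:10]=[C:4](C)c1ccc(C#N)cc1`, and its double bond joins C4 to C10. C10 is a methylene end with two hydrogens. C4 carries a methyl group and a benzene ring, and that ring has a cyano group at the position para to C4. The peracid is peracetic acid, `C[C:3](=[O:5])[O:1][OH:9]`. Its C3 carries a methyl group, a double bond to O5 and a single bond to O1; O1 is bonded to O9, and O9 to H9. On the right stand the epoxide `C[C@]1(c2ccc(C#N)cc2)CO1` and acetic acid `CC(=O)O`.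

The new bonds on the product side are C10-O9, C4-O9 and H9-O5. The bonds that are gone are O9-H9 and O9-O1. O9 passes from O1 to the alkene carbons, and C4, C10 and O9 make up a three-membered ring. C10-C4 drops to a single bond. H9 passes from O9 to O5. In the acid, C3-O5 drops to a single bond and O1-C3 rises to a double bond: O5 is the hydroxyl oxygen of the drawn acetic acid, and O1 is its carbonyl oxygen. In the epoxide, C4 bears four different partners, namely the methyl group, the benzene ring, C10 and O9, and the drawing gives one mirror form.

Only the level of the energy changes: the geometries are those of B3LYP-D3(BJ)/def2-SVP; reaction energies are differences between the separate, relaxed molecules of the two sides; electronic energies in the gas phase are used throughout. The reaction energy of this step is -48.2 kcal/mol at B3LYP-D3(BJ)/def2-SVP, -50.6 kcal/mol at ωB97M-V/def2-TZVP; that is a shift of -2.4 kcal/mol. For this class (503 counted steps), the median shift is -2.0 kcal/mol, with eight of ten between -2.8 kcal/mol and -1.4 kcal/mol; among those counted, this step lies inside that span. Given a further step of the class, the class's rule gives its reaction energy at ωB97M-V/def2-TZVP as the one at B3LYP-D3(BJ)/def2-SVP less 2.0 kcal/mol; the margin is 0.8 kcal/mol, as far as that span reaches from the median; that margin is on the change of level alone. Worked on this step, -48.2 kcal/mol less 2.0 kcal/mol makes -50.2 kcal/mol, where ωB97M-V/def2-TZVP gives -50.6 kcal/mol, 0.4 kcal/mol away, inside the margin.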